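An oxime, a hydroxyl group and an amino group sit on neighbouring carbons of one five-carbon chain in the starting molecule of this step: `C/[C:5](=[N:3]\O)[CH:7](O)[CH:4](N)[CH3:2]>>C/[C:5]([NH:3]O)=[CH:7]/O.N[CH:4]=[CH2:2]`. Steps of two public data sets, computed anew, with the same pattern of forming, breaking and order-changing bonds between the same elements make up its class. C5 is the oxime carbon: it carries a methyl group and is double-bonded to N3, and N3 carries a hydroxyl group. C7, the next carbon along, carries one hydrogen and a hydroxyl group. C4, next again, carries one hydrogen and the amino group. C2 ends the chain as a methyl group, and H2 is one of its three hydrogens. The reacting atoms are these five heavy atoms and H2. The oxygen atoms, the amino nitrogen and the methyl group on C5 take no part in any bond that changes.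

One molecule goes in and two come out. C7-C4 breaks, the bond between the carbon bearing the hydroxyl group and the carbon bearing the amino group, and the chain falls into two fragments. H2 moves across from the methyl end to the oxime nitrogen: C2-H2 breaks and N3-H2 forms. At the saddle point the reacting atoms form a ring of six atoms, which runs H2, N3, C5, C7, C4, C2 and back to H2. The fragment with the oxime carbon leaves as `C/[C:5](=[CH:7]/O)[NH:3]O`: C5-N3 drops to a single bond, C7-C5 rises to a double bond, and N3 now bears the former H2 beside its hydroxyl group. The new carbon-carbon double bond has the hydroxyl group on C7 and the nitrogen on C5. The other fragment leaves as `[CH2:2]=[CH:4]N`: C4-C2 rises to a double bond, with the amino group on C4 and a methylene end at C2.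

Barriers from the minimum at the reactant end of the path, in electronic energy, in the gas phase, on geometries optimised at B3LYP-D3(BJ)/def2-SVP. This step's barrier is 49.8 kcal/mol at B3LYP/def2-SVP and 49.1 kcal/mol at B3LYP-D3(BJ)/def2-SVP: it moves by -0.7 kcal/mol. That move has a median of -0.8 kcal/mol in its class (41 steps computed alike) and runs from -1.3 kcal/mol to -0.3 kcal/mol in eight of ten: this step lies inside that span. The barrier at B3LYP/def2-SVP with the class's median added came within 0.5 kcal/mol of the barrier at B3LYP-D3(BJ)/def2-SVP in eight of ten or more of these steps: allow for as much on a next step of the class. On this step itself 49.8 kcal/mol with the median added gives 49.0 kcal/mol, 0.1 kcal/mol from the 49.1 kcal/mol at B3LYP-D3(BJ)/def2-SVP: within that allowance; without the median added the miss is 0.7 kcal/mol; this step is one of the 41 steps counted. On the same geometries the more reliable ωB97M-V/def2-TZVP gives this step a barrier of 58.8 kcal/mol.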